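How far apart are the two methylene ends still at the top of the barrier? Notes to self, starting from the drawing: `CO[C:4](=[CH2:8])[CH-:5][N+:3](C1OCCO1)=[CH2:9]>>CO[C:4]1=[CH:5][N:3](C2OCCO2)[CH2:9][CH2:8]1`

As drawn, from left to right, this step is a 1,5-electrocyclisation of a C-vinyl azomethine ylide.

Reading the left side along the chain: C9, N3, C5, C4, C8. N3 carries the formal plus charge, a double bond to the methylene end C9, and a dioxolane ring. C5 carries the formal minus charge and one hydrogen. C4 carries the methoxy group and a double bond to the methylene end C8. On the right the formal charges are gone and the new ring has five members. One new bond is drawn: C9-C8 forms. In the drawing, C5-C4 rises to a double bond, while N3-C9 and C4-C8 each drop to a single bond. The dioxolane ring stays on N3 and the methoxy group stays on C4 on both sides of the arrow.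

Open points: how long is C9-C8 at the saddle point, how far has each bond moved by then, does either methylene end shed charge on the way, how high is the climb, and where does the step end?

Start with the distance. The optimised saddle point has C9-C8 at 2.51 Å at the transition state, and the closed ring has C9-C8 at 1.54 Å at the product end of the path.

Next, bond orders. For these notes, bond orders are Wiberg bond orders in the IAO basis and charges are IAO charges, at B3LYP-D3(BJ)/def2-SVP. The saddle point carries C9-C8 with a bond order of 0.40 at the transition state. Alongside it stand C5-C4 with a bond order of 1.41, N3-C9 with a bond order of 1.32 and C4-C8 with a bond order of 1.41. For the forming bond, C9-C8 stands at 29% of its change in bond order. Placing the saddle point on the path, this is an early transition state. As for the shape of the path, along the path the bonds change in one stage.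

Now charge at the two methylene ends. The calculation places a charge of -0.35 e on C9 at the reactant end of the path and a charge of -0.25 e on C9 at the transition state. The other end has a charge of -0.40 e on C8 at the reactant end of the path and a charge of -0.40 e on C8 at the transition state.

Now the height. Convention for the energies: unless something else is named, an energy here is an electronic energy at M06-2X/def2-TZVP on geometries from B3LYP-D3(BJ)/def2-SVP in the gas phase and a barrier is counted from the minimum at the reactant end of the path. The climb comes out as a 9.2 kcal/mol barrier in electronic energy above the minimum at the reactant end of the path at M06-2X/def2-TZVP//B3LYP-D3(BJ)/def2-SVP in the gas phase.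

Does a polar continuum medium move the climb? The barrier, counted from the reactant at its lowest located minimum, falls by 1.2 kcal/mol on the way from the gas phase into the SMD (solvation model based on density) continuum model of acetonitrile, at B3LYP-D3(BJ)/def2-SVP, in electronic energy.

Where does the step end? The closed ring lies at a -46.9 kcal/mol reaction energy in electronic energy between the minima at the two ends of the path at M06-2X/def2-TZVP//B3LYP-D3(BJ)/def2-SVP in the gas phase.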